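Which groups sit at the reacting atoms? In `c1ccc([N+:5](=[CH2:4])[O-:6])cc1`, C4 is a methylene end with two hydrogens, double-bonded to N5. N5 carries a phenyl ring and O6, and it bears the formal positive charge. O6 is bonded to N5 alone and bears the formal negative charge. In `FC(F)(F)[C:2]#[CH:8]`, C2 and C8 share a triple bond. A trifluoromethyl group sits on C2, and a single hydrogen sits on C8.

The reaction as drawn is `c1ccc([N+:5](=[CH2:4])[O-:6])cc1.FC(F)(F)[C:2]#[CH:8]>>FC(F)(F)[C:2]1=[CH:8][O:6][N:5](c2ccccc2)[CH2:4]1`.

The step drawn here, read from left to right, is a 1,3-dipolar cycloaddition of a nitrone to an alkyne.

Which bonds change between these atoms? Two bonds form. C4-C2 is a new bond, and it joins the methylene carbon to the alkyne carbon that holds the trifluoromethyl group. O6-C8 is a new bond as well, and it joins the oxygen to the alkyne carbon that holds the hydrogen. C4-N5 drops to a single bond as drawn, and C2-C8 drops from a triple to a double bond. The drawing shows no change in any bond of the phenyl ring or of the trifluoromethyl group, and both groups stay on the atoms that held them.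

What is new in the product? `FC(F)(F)[C:2]1=[CH:8][O:6][N:5](c2ccccc2)[CH2:4]1` holds a five-membered ring of three carbons, one nitrogen and one oxygen, with the nitrogen and the oxygen as neighbours. Its one ring double bond lies between C2 and C8. N5 now has three single bonds and O6 has two, and neither bears a formal charge.

Gas phase, electronic energies, barriers from the complex of the two partners; the geometries come from B3LYP-D3(BJ)/def2-SVP. Counted from the separated molecules this step's barrier at B3LYP-D3(BJ)/def2-SVP is negative, -0.3 kcal/mol: the two first bind to a complex 9.2 kcal/mol below them, and the saddle point still lies below where they started; so the barriers here count from that complex. The depth of the complex is no sharp number here: in a double-zeta basis close partners borrow each other's basis functions, and that lowers both the complex and the transition state by a few kcal/mol against the separated molecules.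

8.9 kcal/mol at B3LYP-D3(BJ)/def2-SVP, 11.1 kcal/mol at B3LYP-D3(BJ)/def2-TZVP: this step's barrier moves by +2.2 kcal/mol between the two. For that change the class's median is +2.1 kcal/mol over 230 steps computed alike; eight of ten lie between +1.3 kcal/mol and +2.6 kcal/mol; this step lies inside that span. For a next step of this class computed alike: add the class's median to the barrier at B3LYP-D3(BJ)/def2-SVP and allow for 0.8 kcal/mol: in eight of ten or more of these steps the sum lay that near the barrier at B3LYP-D3(BJ)/def2-TZVP. For this step the sum is 11.0 kcal/mol and the barrier at B3LYP-D3(BJ)/def2-TZVP 11.1 kcal/mol: 0.1 kcal/mol apart, within the allowance; without the median added the miss is 2.2 kcal/mol; this step is one of the 230 steps counted.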